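What barrier does the step `CC(C)/[CH:3]=[S+:9]/[O-:8].COC(=O)CC[C:5]#[CH:1]>>COC(=O)CC[C:5]1=[CH:1][O:8][S:9][C@@H:3]1C(C)C` have at each of three levels of theory?

At the saddle point the reacting atoms form a ring of five: C3, S9, O8, C1 and C5. In the sulfine, C3 carries the isopropyl group and a hydrogen and is double-bonded to S9, and S9 carries O8, which is drawn with the negative formal charge against the positive charge on S9. In the alkyne, C5 carries the chain that ends in the ester group and is triple-bonded to the terminal carbon C1. Two bonds form, C3-C5 and O8-C1. C3-S9 drops to a single bond, and C5-C1, triple in the alkyne, is drawn double in the product. The step drawn here, read from left to right, is a 1,3-dipolar cycloaddition of a sulfine (a thiocarbonyl oxide) to an alkyne.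

The saddle point and the minima on both sides were optimised at B3LYP-D3(BJ)/def2-SVP. The levels B3LYP-D3(BJ)/def2-TZVP and ωB97X-D/def2-TZVP enter as single points on those geometries. How high is the barrier at the level of the geometry? What do the two single-point levels give for the barrier and for the reaction energy? By how much does each barrier differ from that of the geometry's own level?

Barriers are counted from the separated molecules; unless something else is named they are given in electronic energy, in the gas phase, at B3LYP-D3(BJ)/def2-SVP. The calculation gives a barrier in electronic energy above the separated molecules at B3LYP-D3(BJ)/def2-SVP in the gas phase that comes to 12.2 kcal/mol. The first single point yields a barrier in electronic energy above the separated molecules at B3LYP-D3(BJ)/def2-TZVP//B3LYP-D3(BJ)/def2-SVP in the gas phase that comes to 20.6 kcal/mol. The second single point brings a barrier in electronic energy above the separated molecules at ωB97X-D/def2-TZVP//B3LYP-D3(BJ)/def2-SVP in the gas phase that comes to 25.5 kcal/mol.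

Now the reaction energies, from the two reactants to the five-membered ring. The geometry's own level has a reaction energy in electronic energy between the separate, relaxed molecules of the two sides at B3LYP-D3(BJ)/def2-SVP in the gas phase that comes to -66.8 kcal/mol. Next comes a reaction energy in electronic energy between the separate, relaxed molecules of the two sides at B3LYP-D3(BJ)/def2-TZVP//B3LYP-D3(BJ)/def2-SVP in the gas phase that comes to -45.9 kcal/mol. The remaining single point yields a reaction energy in electronic energy between the separate, relaxed molecules of the two sides at ωB97X-D/def2-TZVP//B3LYP-D3(BJ)/def2-SVP in the gas phase that comes to -50.4 kcal/mol.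

That leaves the shifts of the barrier, in the same order of levels. Going from B3LYP-D3(BJ)/def2-SVP to B3LYP-D3(BJ)/def2-TZVP//B3LYP-D3(BJ)/def2-SVP, in electronic energy in the gas phase, raises the barrier, counted from the separated molecules, by 8.4 kcal/mol. For the second single point, going from B3LYP-D3(BJ)/def2-SVP to ωB97X-D/def2-TZVP//B3LYP-D3(BJ)/def2-SVP, in electronic energy in the gas phase, raises the barrier, counted from the separated molecules, by 13.3 kcal/mol.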